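Let us begin with what the forecaster could see, and what not. It had the drawn structures, the list of bonds that change, and the method. It had no number from any calculation.

Look at the reactant yourself: `CC(C)(N[CH3:8])[C:4](C)=[N+:6]=[CH-:7]`. C7 is the terminal carbon and carries the formal negative charge. N6 next to it carries the positive one, and N6 is joined to C4. At the other side of the molecule an amine nitrogen bears the methyl carbon C8 with its hydrogen H8. Now the product: `CC1(C)N[CH2:8][CH2:7][N:6]=[C:4]1C`. What has to change between the two drawings? C8-H8 breaks, C7-H8 forms, and C8-C7 forms as a new bond that closes a ring of six atoms. The three reacting atoms C7, C8 and H8 make a ring of three at the saddle point.

How did the forecaster reason from there? The forecaster pictured C7 inserting into the bond between C8 and H8 in a single event. It reasoned that the lone pair of the amine nitrogen next to C8 would feed into the breaking bond and should bring the barrier down. It thought that the two methyl groups on the quaternary carbon would help to bring C7 over C8. The forecaster expected a stretched C8-H8 and a carbon-carbon contact that would still be long. On the look of the transition state the forecaster wavered. It reasoned that a product much more stable than the reactant should pull the transition state toward the reactant side. It thought that the progress of the hydrogen shift should weigh against that, and it concluded that central would be the word.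

Now the calculation, and the geometry comes first. The saddle point shows C7-H8 at 1.20 Å and C8-C7 at 2.30 Å and C8-H8 at 1.44 Å at the transition state. How far has each bond changed there? A word on terms: by bond order is meant the Wiberg bond order in the IAO basis, by charge the IAO charge, at B3LYP-D3(BJ)/def2-SVP on the data set's geometries. On the hydrogen and its two carbons: C8-H8 has made 66% of its change in bond order at the transition state, and C7-H8 has made 65% of its change in bond order. On the ring-closing bond: C8-C7 has made 41% of its change in bond order. Across the three: on average the three forming and breaking bonds stand at 58% of their change in bond order. The calculation also gives a synchronicity of 0.86 at the transition state. The two bonds at N6 are drawn as double bonds in the reactant, and the saddle point has a C7-N6 bond order of 1.51 at the transition state and a C4-N6 bond order of 1.68.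

Next you need energies, and with them a convention: the level is B3LYP-D3/TZVP in the gas phase and the energies are given in electronic energy, unless something else is named; a barrier is counted from the reactant as the data set optimised it on its own. Bond orders and charges are ours, at B3LYP-D3(BJ)/def2-SVP on the geometries of the RGD1 data set; the energies are that set's own, at B3LYP-D3/TZVP; the set assigned the saddle point to this reaction with a trained classifier, and it reports no path followed from it at a DFT level. How high is the climb? The calculation gives a barrier of 32.6 kcal/mol in electronic energy at B3LYP-D3/TZVP in the gas phase (above the reactant as the data set optimised it on its own). For the two sides of the step it gives a reaction energy in electronic energy at B3LYP-D3/TZVP in the gas phase (between the molecules of the two sides, each as the data set optimised it on its own) that comes to -43.8 kcal/mol. For the way back it gives a reverse barrier in electronic energy at B3LYP-D3/TZVP in the gas phase (above the product as the data set optimised it on its own) that comes to 76.4 kcal/mol.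

Now the verdicts, item by item. On the ring-closing distance: the blind forecast of 2.25 Å for C8-C7 at the transition state is 0.05 Å shorter than the calculated value and counts as a hit. On the breaking bond to hydrogen: the forecast of 1.30 Å for C8-H8 is 0.14 Å shorter than the calculated value and counts as a hit. On the look of the saddle point: the blind forecast that the transition state would be central holds: this is a central transition state. On the barrier: the blind forecast of 19.0 kcal/mol for the barrier in electronic energy at B3LYP-D3/TZVP in the gas phase (above the reactant as the data set optimised it on its own) lies 13.6 kcal/mol under the calculated value.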